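Take nothing on trust, the drawing included, and begin at the reactant end of the path, where two separate molecules stand on the page and every bond is as drawn on the left of this scheme: `CC/[CH:4]=[N+:2](/C)[O-:8].CO/[CH:1]=[CH:6]/C#N>>CC[C@H:4]1[N:2](C)[O:8][C@@H:6](C#N)[C@@H:1]1OC`. As drawn, from left to right, this step is a 1,3-dipolar cycloaddition of a nitrone to an alkene. Read the left side atom by atom. In the nitrone, C4 carries an ethyl group and is doubly bonded to N2. N2 carries a methyl group and O8; the formal positive charge stands on N2 and the formal negative charge on O8. In the alkene, C1 carries a methoxy group, C6 carries a cyano group, and C1 and C6 share the double bond. Now read the right side with the same suspicion. C4 is bonded to C1 and O8 is bonded to C6, so a ring closes through C4, N2, O8, C6 and C1, five atoms in all. Two bonds form: C4-C1 and O8-C6. C4-N2 drops to a single bond, and C1-C6 drops to a single bond. The ethyl, methyl, methoxy and cyano groups keep their places on C4, N2, C1 and C6. The transition state on this path is the exo one, with the cyano group as the reference group. Drawings carry no energies and no distances, and those are what the calculation has to supply.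

Unless something else is named, barriers are counted from the complex of the two partners and given in electronic energy, in the gas phase, at B3LYP-D3(BJ)/def2-SVP. Bond orders are Wiberg bond orders in the IAO basis. How far apart do C4 and C1 stand, and O8 and C6? In the calculation, once 1% of the stretch of the path in which the bonds change lies behind, the electronic energy at B3LYP-D3(BJ)/def2-SVP in the gas phase has come to 6.9 kcal/mol above the complex of the two partners; C4-C1 measures 2.62 Å (bond order 0.07), O8-C6 measures 2.59 Å (0.05).

Where, then, does the transition state lie? By the calculation, 46% of the stretch of the path in which the bonds change lies before the transition state. How far have the two forming bonds gone in bond order at that point? At the transition state the two forming bonds stand, on average, at 42% of their change in bond order; under 40% counts as early and over 60% as late, so it is central; the per cent of the stretch measures something else, the place on the way. How high is that transition state? The climb comes out as a barrier of 18.9 kcal/mol at B3LYP-D3(BJ)/def2-SVP in the gas phase, in electronic energy, above the complex of the two partners. Beside it stands a barrier of 22.2 kcal/mol at ωB97M-V/def2-TZVP//B3LYP-D3(BJ)/def2-SVP in the gas phase, in electronic energy, above the complex of the two partners. The path runs in one stage.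

Further along the stretch, how long are C4-C1 and O8-C6, and at what energy? Computed along the path, once 76% of the stretch of the path in which the bonds change lies behind, the electronic energy at B3LYP-D3(BJ)/def2-SVP in the gas phase has come to 8.7 kcal/mol above the complex of the two partners; C4-C1 measures 1.64 Å (bond order 0.86), O8-C6 measures 1.92 Å (0.62). Careful here: the point at 76% of that stretch is not the path's end: its energy stands 19.4 kcal/mol above the minimum at the product end of the path. Over the whole step the calculation finds a reaction energy of -10.7 kcal/mol at B3LYP-D3(BJ)/def2-SVP in the gas phase, in electronic energy, between the minima at the two ends of the path.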